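`C[C:10](=[C:12]=N)[CH:6]=[C:4](C)C` is the starting structure of the first reaction, and `N[N:9]1[C:11](=O)[O:7][CH:1]1O` is the starting structure of the second reaction. The two share no molecule, and each goes in by itself, with nothing added to it. What is each of them, read atom by atom?

The first reaction begins with an open chain of carbon atoms that ends in a nitrogen. C10 stands in the middle and bears a methyl group. On one side C10 is doubly bonded to C12, and C12 is doubly bonded on to a nitrogen that carries one hydrogen. Two double bonds thus meet at C12. On the other side C10 is singly bonded to C6, which carries one hydrogen and is doubly bonded to C4. C4 closes that arm of the chain and bears two methyl groups. There is no ring anywhere in this molecule.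

The second reaction begins with a ring of four atoms. Going round it one meets N9, C11, O7 and C1, and C1 is bonded back to N9. Every bond of the ring is drawn single. N9 bears an amino group outside the ring. C11 bears a doubly bonded oxygen outside the ring. C1 bears a hydroxyl group and one hydrogen.

Which bonds change in the open chain? The first reaction in full is `C[C:10](=[C:12]=N)[CH:6]=[C:4](C)C>>[H]/N=[C:12]1\[C:10](C)=[CH:6][C:4]1(C)C`. The two ends, C4 and C12, are joined: C4-C12 forms, and it is the one new bond. C10-C12 drops to a single bond, C10-C6 rises to a double bond, and C4-C6 drops to a single bond. At the end there is a ring of four carbon atoms that was absent at the start. It holds one double bond, between C10 and C6. The double bond from C12 to nitrogen is kept and now points out of the ring. C4 keeps its two methyl groups and has four carbon neighbours.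

Which bonds change in the ring? The second reaction in full is `N[N:9]1[C:11](=O)[O:7][CH:1]1O>>O[CH:1]=[O:7].N[N:9]=[C:11]=O`. Two bonds break, and they share no atom: C1-N9 breaks and C11-O7 breaks. The two ring bonds that remain change their order: C1-O7 rises to a double bond and N9-C11 rises to a double bond. The ring is gone, and two fragments stand in its place. One is `O[CH:1]=[O:7]`, formic acid, in which C1 holds its hydroxyl group, its hydrogen and O7. The other is `N[N:9]=[C:11]=O`, in which C11 sits between two double bonds and N9 still bears the amino group.

Where are the two alike, and where are they apart? In each, the reacting atoms form a ring of four atoms at the transition state. In the first reaction all four labelled atoms are carbon, and the four-membered ring is what is made. In the second reaction the labelled atoms are two carbons, a nitrogen and an oxygen, and the four-membered ring is what is taken apart. A carbon between two double bonds is there at the start of the first reaction, at C12. In the second reaction such a carbon is there at the end, at C11. On the count of molecules and on hydrogen, the second reaction's one reactant molecule ends as two molecules, the first reaction's stays one; in neither is a hydrogen among the atoms whose bonds form or break.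

How high is each barrier, and from where is it counted?

Each barrier is counted from the minimum at the reactant end of the path; all stand at ωB97M-V/def2-TZVP on geometries from B3LYP-D3(BJ)/def2-SVP in the gas phase. Temperature 298.15 K; zero-point and thermal terms from the frequencies at B3LYP-D3(BJ)/def2-SVP. From electronic energy to free energy, the first reaction's barrier in kcal/mol reads 36.4, 35.2 (zero-point energy added), 34.8 (enthalpy), 36.0 (free energy, harmonic, 1 atm), 35.7 (free energy, low modes after Grimme, 1 M). From electronic energy to free energy, the second reaction's barrier in kcal/mol reads 31.8, 29.5 (zero-point energy added), 29.9 (enthalpy), 28.7 (free energy, harmonic, 1 atm), 28.9 (free energy, low modes after Grimme, 1 M).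

What does zero-point energy do to each barrier? In the calculation, zero-point energy shifts the second reaction's barrier by -2.3 kcal/mol and the first reaction's by -1.2 kcal/mol; 1.1 kcal/mol lies between the two steps, and the lower one is the second reaction's.

What happens between enthalpy and free energy? At that step, going from enthalpy to free energy (harmonic, 1 atm) moves the first reaction's barrier by +1.2 kcal/mol and the second reaction's by -1.2 kcal/mol: the first reaction's step is the higher by 2.4 kcal/mol.

How do the two zero-point steps stand among other computed reactions of their own kind? -1.2 kcal/mol is the first reaction's zero-point step; the 5,363 computed reactions in which one molecule stays one have a median of -2.2 kcal/mol, with the first tenth at -3.9 kcal/mol and the last at -0.9 kcal/mol: it lies between the two tenths. Among the 1,588 computed reactions in which one molecule ends as more the zero-point step has a median of -4.2 kcal/mol and its first and last tenth at -6.1 kcal/mol and -2.3 kcal/mol: the second reaction's, -2.3 kcal/mol, lies between these two tenths.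

What does the change of standard state do?

Moving the standard state from 1 atm to 1 M leaves both free-energy barriers as they are: in each reaction one species goes in and one saddle point comes out.

Which barrier stands above the other at the two ends of the ladder of energies? Set side by side, the first reaction's barrier is the higher in both: by 4.6 kcal/mol in electronic energy and by 6.8 kcal/mol in free energy (low modes after Grimme, 1 M), a gap wider by 2.2 kcal/mol.

How often do pairs of this kind go the same way in the zero-point step? Here the zero-point step is the lower for the reaction whose molecule ends as more, as in 66 of 100 pairs of this kind.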